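`C/[C:3](=[N:1]\N)[C:6](=[O:8])[OH:5]`

Two bonds carry the step: O5-N1 forms and C6-O5 breaks. In the reactant `C/[C:3](=[N:1]\N)[C:6](=[O:8])[OH:5]` the hydroxyl oxygen O5 is bonded to the carboxyl carbon C6, which also bears the carbonyl oxygen O8 and is joined to C3. C3 in turn holds a methyl group and a double bond to N1, and N1 bears an amino group. In the product `C[C:3]([N:1](N)[OH:5])=[C:6]=[O:8]` the hydroxyl group stands on N1. As the drawn structures show, C3-N1 drops to a single bond and C6-C3 rises to a double bond, while C6 keeps O8 and is left with two double bonds. The hydroxyl group thus passes from C6 to N1, across the carbon atom that lies between them. At the saddle point the reacting atoms O5, N1, C3 and C6 form a ring of four atoms.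

The saddle point and the minima on both sides of it were optimised at B3LYP-D3(BJ)/def2-SVP in the gas phase; each further level enters as a single point on those geometries. How high is the barrier of this hydroxyl shift, and by how much does the number move when the level is changed? The convention comes before any energy: unless something else is named, an energy here is an electronic energy at B3LYP-D3(BJ)/def2-SVP in the gas phase, and a barrier is counted from the minimum at the reactant end of the path.

For the barriers the calculations give one value per level: on the geometries optimised at B3LYP-D3(BJ)/def2-SVP, the saddle point's and those of the minima on both sides, the barrier in electronic energy above the minimum at the reactant end of the path in the gas phase comes to 81.8 kcal/mol at B3LYP/def2-SVP, 88.6 kcal/mol at M06-2X/def2-TZVP, 84.0 kcal/mol at ωB97M-V/def2-TZVP and 81.7 kcal/mol at B3LYP-D3(BJ)/def2-SVP.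

The reaction energies are taken in the same order of levels. Without the dispersion term the calculation gives a reaction energy of 70.7 kcal/mol in electronic energy between the minima at the two ends of the path at B3LYP/def2-SVP//B3LYP-D3(BJ)/def2-SVP in the gas phase. The second functional gives a reaction energy of 68.5 kcal/mol in electronic energy between the minima at the two ends of the path at M06-2X/def2-TZVP//B3LYP-D3(BJ)/def2-SVP in the gas phase. The third gives a reaction energy of 67.5 kcal/mol in electronic energy between the minima at the two ends of the path at ωB97M-V/def2-TZVP//B3LYP-D3(BJ)/def2-SVP in the gas phase. The level of the geometries itself gives a reaction energy of 70.6 kcal/mol in electronic energy between the minima at the two ends of the path at B3LYP-D3(BJ)/def2-SVP in the gas phase.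

There remain the shifts of the barrier against the level of the geometries. Going from B3LYP-D3(BJ)/def2-SVP to B3LYP/def2-SVP//B3LYP-D3(BJ)/def2-SVP, in electronic energy in the gas phase, moves the barrier, counted from the minimum at the reactant end of the path, by 0.1 kcal/mol, which counts as about the same. Going from B3LYP-D3(BJ)/def2-SVP to M06-2X/def2-TZVP//B3LYP-D3(BJ)/def2-SVP, in electronic energy in the gas phase, raises the barrier, counted from the minimum at the reactant end of the path, by 6.8 kcal/mol. Going from B3LYP-D3(BJ)/def2-SVP to ωB97M-V/def2-TZVP//B3LYP-D3(BJ)/def2-SVP, in electronic energy in the gas phase, raises the barrier, counted from the minimum at the reactant end of the path, by 2.3 kcal/mol.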